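On seeing the structures, the forecaster thought of a four-centre exchange with nothing to help it. As drawn, the reactant `C=[C:4](C)[C:5](C)(C)C[C:3](=O)[NH2:2]` holds a primary amide whose carbonyl carbon C3 is linked through one methylene group to the quaternary carbon C5, and C5 carries two methyl groups and the vinylic carbon C4. The products are `C[C:5]1(C)C[C:3]1=O`, a ketone with a ring of three carbon atoms, and `C=[C:4](C)[NH2:2]`, in which the amino nitrogen N2 sits on C4. Between the two sides C5-C3 forms, C4-N2 forms, C5-C4 breaks and C3-N2 breaks.

The forecaster reasoned that exchanging two single bonds for two others around so small an array, with no catalyst and no helpful orbital arrangement, should cost a great deal of energy. It reasoned that the nitrogen lone pair could reach toward the vinylic carbon, and that the two methyl groups on the quaternary carbon might steady whatever character develops there. The forecaster judged that these aids would ease the barrier only slightly. The forecaster argued that the reactant would give up a stabilised amide and a strong carbon-carbon bond for a small-ring ketone, and it expected the products to lie high above the reactant. From that the forecaster inferred that the transition state should look like the products. For the geometry, it expected the bond from the acyl carbon to nitrogen to be largely broken and much stretched from its amide length. The forecaster thought that the two carbons closing the small ring would be close even in the reactant, and that this contact should have contracted toward the ring bond of the product.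

The saddle point and the energies are the RGD1 data set's: electronic energies at B3LYP-D3/TZVP in the gas phase, each side as the set optimised it, each molecule on its own. The set assigned the saddle point to this reaction with a trained classifier and reports no path followed from it at a DFT level. Bond orders (Wiberg, IAO basis) and IAO charges are ours, at B3LYP-D3(BJ)/def2-SVP on the set's geometries.

The reacting atoms form a ring of four atoms at the saddle point, and the geometry is taken up bond by bond. For the ring-closing contact the optimised structure has a C5-C3 distance of 2.25 Å at the transition state, with a C5-C3 bond order of 0.17. The forecast of 1.75 Å for C5-C3 is 0.50 Å shorter than the calculated value. The amide bond to nitrogen comes next, and the structure shows a C3-N2 distance of 1.55 Å, with a C3-N2 bond order of 0.79. On this length, the forecast of 2.20 Å for C3-N2 is 0.65 Å longer than the calculated value. The remaining two bonds appear with a C4-N2 distance of 1.49 Å and a C5-C4 distance of 2.36 Å.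

How far has each bond come in its bond order? For the two forming bonds, C5-C3 has made 17% of its change in bond order, and C4-N2 has made 80% of its change in bond order. For the two breaking bonds, C5-C4 has made 70% of its change in bond order, and C3-N2 has made 35% of its change in bond order. Over the whole set, on average the four forming and breaking bonds stand at 51% of their change in bond order. As to the position of the saddle point, the blind forecast that the transition state would be late does not hold: the transition state is central.

The energies remain. The computed balance between the two sides is a reaction energy that comes to 55.0 kcal/mol. The way back meets a reverse barrier of 39.6 kcal/mol above the separate products. In the forward direction the calculation finds a 94.6 kcal/mol barrier above the reactant. The blind forecast of 95.0 kcal/mol for the barrier lies 0.4 kcal/mol over the calculated value and counts as a hit.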